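Labels in `CC(=O)[N-:6]/[N+:3](C)=[N:1]/C.C/[CH:7]=[CH:4]/OC(F)(F)F>>CC(=O)[N:6]1[N:3](C)[N:1](C)[C@@H:4](OC(F)(F)F)[C@@H:7]1C`: the bonds to make are N1-C4 and N6-C7, and the bonds that drop to single bonds are N1-N3 and C4-C7. No bond breaks outright as drawn. As drawn, from left to right, this step is a 1,3-dipolar cycloaddition of an azimine to an alkene.

The azimine is `CC(=O)[N-:6]/[N+:3](C)=[N:1]/C`, a chain of three nitrogens: N6, N3 and N1. N6 is a terminal nitrogen with the formal negative charge, and the carbonyl carbon of an acetyl group is bonded straight to it. N3 is the central nitrogen, with the formal positive charge and a methyl group of its own. N1 is the other terminal nitrogen: doubly bonded to N3, uncharged as drawn, and carrying a methyl group.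

The alkene is `C/[CH:7]=[CH:4]/OC(F)(F)F`, and both of its doubly bonded carbons react. C7 carries a methyl group and one hydrogen. C4 carries one hydrogen and the oxygen of a trifluoromethoxy group, whose three fluorines are bonded to a carbon one oxygen away from C4.

Now the step itself. N1 attaches to C4, so the methyl-bearing end of the azimine goes to the oxygen-bearing carbon of the alkene. N6 attaches to C7, so the acetyl-bearing end goes to the methyl-bearing carbon. No atom or group leaves: every atom of both partners is still there in the product, `CC(=O)[N:6]1[N:3](C)[N:1](C)[C@@H:4](OC(F)(F)F)[C@@H:7]1C`.

The product is a saturated ring of five atoms, three nitrogens and two carbons, read round as N6, N3, N1, C4, C7 and back to N6. Both formal charges are gone from the drawn product. Each ring nitrogen bears one group outside the ring: the acetyl group on N6, a methyl group on N3 and a methyl group on N1. Each ring carbon bears one hydrogen and one further group: the trifluoromethoxy group on C4 and a methyl group on C7. As drawn, C4 and C7 are both stereocentres, and they are neighbours in the ring. The transition state of this step has the exo shape. Endo and exo go by the alkene's methyl group here, and not by its ether group.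

How far a bond has come means the share that it has made of its change in Wiberg bond order between the path's two ends; energies are electronic, at B3LYP-D3(BJ)/def2-SVP, in the gas phase, counted from the complex of the two partners. 14.8 kcal/mol up to the saddle point, -34.1 kcal/mol from end to end of the path. The saddle point has N1-C4 at 2.09 Å (bond order 0.40) and N6-C7 at 2.08 Å (bond order 0.39). There the two forming bonds have come 38% of their way on the mean; in its class, 45 steps computed alike, the median is 39% and eight of ten lie between 35% and 41%: this step lies inside that span. These steps split at their median reaction energy, -26.9 kcal/mol: the more downhill half has its saddle points at a median of 38%, the other half at 40%: in this class the bonds have come less far at the saddle points of the more downhill steps; this step is of the more downhill half. Beside two other classes computed alike, from the most downhill on, each with its median reaction energy and the median of how far the bonds have come at its saddle points: 123 steps of the kind a 1,3-dipolar cycloaddition of an azomethine ylide to an alkyne: -67.2 kcal/mol, 21%; this step's own class, 45 steps: -26.9 kcal/mol, 39%; 67 steps of the kind a [1,7]-sigmatropic hydrogen shift: -3.7 kcal/mol, 49%. Within 4 points of the median of this step's class: there lie eight of ten or more of its steps, and so much a next step of the class has to allow for; less far the more downhill that next step is.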